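Which bonds have to be made and broken to get from one side to the other in `CC(C)(C)OC[C:5]#[CH:4].C[S:9][OH:8]>>CC(C)(C)OC/[CH:5]=[CH:4]/[S@:9](C)=[O:8]`?

Start with the labels: C5-H8 and C4-S9 have to be made, and O8-H8 has to be broken. As drawn, from left to right, this step is a syn addition of a sulfenic acid to an alkyne over five centres, giving the vinyl sulfoxide. On the left stands the alkyne `[CH:4]#[C:5]COC(C)(C)C`. Its terminal carbon C4 carries one hydrogen, and its internal carbon C5 carries a methylene group; that methylene is joined to an ether oxygen, and the oxygen in turn to a carbon with three methyl groups. Beside it stands the sulfenic acid `C[S:9][OH:8]`, where S9 carries a methyl group and O8, and O8 carries H8. On the right stands one product, the vinyl sulfoxide `C[S@:9](=[O:8])/[CH:4]=[CH:5]/COC(C)(C)C`. C5-C4 is a triple bond in the alkyne and a double bond in the product. In the product, C4 carries its original hydrogen and S9, while C5 carries the former H8 and the methylene group. S9 and the methylene group are drawn trans across that double bond. S9 carries the methyl group, C4 and O8, and the sulfur-oxygen link, single in the acid, is drawn double in the sulfoxide.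

A reaction energy is the difference between the separate, relaxed molecules of the two sides; the energies are electronic, in the gas phase; the geometries come from B3LYP-D3(BJ)/def2-SVP and stay the same at both levels. This step's reaction energy reads -31.4 kcal/mol at M06-2X/def2-TZVP and -34.2 kcal/mol at ωB97M-V/def2-TZVP; the shift is -2.8 kcal/mol. Among the 289 steps counted for this class, the median shift is -2.9 kcal/mol, with eight of ten between -3.4 kcal/mol and -2.6 kcal/mol; this step is among those counted and lies inside that span. As to a further step of the class, the class's rule gives its reaction energy at ωB97M-V/def2-TZVP as the one at M06-2X/def2-TZVP less 2.9 kcal/mol; the margin is 0.5 kcal/mol (how far the span above reaches from its median); what the margin covers is the shift's spread among the counted steps, not the error of either level. Applied to this step, the rule turns -31.4 kcal/mol into -34.3 kcal/mol (less 2.9 kcal/mol), where ωB97M-V/def2-TZVP gives -34.2 kcal/mol; 0.1 kcal/mol apart, inside the margin.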